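`CC[C@@:8]1(c2ccc([N+](=O)[O-])cc2)[CH2:2][C:1](=O)[O:3]1`

The bonds that change here are C2-C1, C8-O3, C2-C8 and O3-C1, in the reaction `CC[C@@:8]1(c2ccc([N+](=O)[O-])cc2)[CH2:2][C:1](=O)[O:3]1>>CC[C:8](c1ccc([N+](=O)[O-])cc1)=[CH2:2].O=[C:1]=[O:3]`. The step drawn here, read from left to right, is a loss of carbon dioxide from a beta-lactone ([2+2] cycloreversion to an alkene).

What is the reactant? It is `CC[C@@:8]1(c2ccc([N+](=O)[O-])cc2)[CH2:2][C:1](=O)[O:3]1`, a four-membered ring of C8, C2, C1 and O3. C1 is the carbonyl carbon: it bears a doubly bonded oxygen outside the ring and is joined to C2 and O3. O3 is the ring oxygen and links C1 to C8. C2 is a methylene carbon with two hydrogens, placed between C1 and C8.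

What sits at C8? This carbon carries no hydrogen. Its four bonds run to C2, to O3, to an ethyl group and to a phenyl ring. That phenyl ring bears a nitro group para to C8. The nitro group is drawn with a positive nitrogen and a negative oxygen, and these are the only formal charges in the step. C8 is a stereocentre in the reactant.

Which bonds are lost? C2-C1 breaks, and this parts the methylene carbon from the carbonyl carbon. C8-O3 breaks, and this parts the ring oxygen from the substituted carbon. These two ring bonds lie opposite each other, so the ring is cut into a fragment holding C2 and C8 and a fragment holding C1 and O3.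

What is new in the products? C2-C8 rises to a double bond. O3-C1 rises to a double bond. The alkene `[CH2:2]=[C:8](CC)c1ccc([N+](=O)[O-])cc1` has a methylene end at C2, and C8 now bears the ethyl group and the nitrophenyl ring and is a stereocentre no more. The other product, `O=[C:1]=[O:3]`, is carbon dioxide, in which C1 now bears O3 and the carbonyl oxygen, each by a double bond.

Counted from the reactant at its lowest located minimum: electronic energies, gas phase, geometries from B3LYP-D3(BJ)/def2-SVP throughout. At B3LYP-D3(BJ)/def2-SVP this step's barrier is 34.3 kcal/mol, at ωB97M-V/def2-TZVP 41.0 kcal/mol: a move by +6.7 kcal/mol. For that change the class's median is +6.4 kcal/mol over 166 steps computed alike; eight of ten lie between +4.3 kcal/mol and +8.0 kcal/mol; this step lies inside that span. For a next step of this class computed alike: add the class's median to the barrier at B3LYP-D3(BJ)/def2-SVP and allow for 2.1 kcal/mol: so near the sum came to the barrier at ωB97M-V/def2-TZVP in eight of ten or more of these steps. For this step the sum is 40.7 kcal/mol and the barrier at ωB97M-V/def2-TZVP 41.0 kcal/mol: 0.3 kcal/mol apart, within the allowance.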